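`C/[CH:9]=[N+:2](/C)[O-:3].O=C1OC[CH:6]=[CH:7]1>>C[C@H:9]1[N:2](C)[O:3][C@@H:6]2COC(=O)[C@H:7]12`

`C/[N+:2]([O-:3])=[CH:9]/C1CC1.O=C1OC[CH:6]=[CH:7]1>>C[N:2]1[O:3][C@@H:6]2COC(=O)[C@@H:7]2[C@H:9]1C1CC1`

Read from left to right, both reactions drawn here are of one class: each is a 1,3-dipolar cycloaddition of a nitrone to an alkene.

The single change between the two structures stands on C9: the methyl member carries a methyl group on this atom, and the cyclopropyl member carries a cyclopropyl group, attached through one of its ring carbons. Everything else is common to both. In each nitrone, C9 also holds one hydrogen and is double-bonded to N2; N2 bears a formal positive charge and its own methyl group, and O3, singly bonded to N2, bears a formal negative charge. The alkene is the same five-membered unsaturated lactone in both members: the C7-C6 double bond lies in the ring, with C7 bonded to the carbonyl carbon and C6 to the ring methylene carbon, which is bonded to the ring oxygen. Two bonds form, C9-C7 and O3-C6. C9-N2 drops to a single bond, C7-C6 drops to a single bond, and no bond is drawn as broken. The changed group therefore sits on an atom that gains a bond. Each product is a fused bicycle: a new five-membered isoxazolidine ring of N2, O3, C6, C7 and C9 shares the C7-C6 bond with the lactone ring.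

No structure is optimised anew for the other kind of energy: geometries and harmonic frequencies are those of B3LYP-D3(BJ)/def2-SVP; the two barriers have the same kind of zero: the separated molecules; every barrier below is computed at B3LYP-D3(BJ)/def2-SVP in the gas phase; which barrier is the lower is said only for gaps over 1.0 kcal/mol; for the free energies every molecule counts as an ideal gas at 1 atm and 298.15 K; two freely moving molecules have become one body at the saddle point, which trades translation and rotation for vibration, and the free energy counts this trade where the electronic energy does not.

In electronic energy, the methyl member has a barrier of 4.9 kcal/mol and the cyclopropyl member one of 3.9 kcal/mol: 1.0 kcal/mol apart, and so too close to call.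

In free energy one finds a barrier of 20.5 kcal/mol for the methyl member and of 19.4 kcal/mol for the cyclopropyl member: the two lie 1.1 kcal/mol apart, and the cyclopropyl member has the lower barrier.

From electronic energy to free energy the methyl member's barrier moves by +15.6 kcal/mol and the cyclopropyl member's by +15.5 kcal/mol; with its sign, as the cyclopropyl member's barrier less the methyl member's, the gap reads -1.0 kcal/mol and then -1.1 kcal/mol: a move of 0.1 kcal/mol.

Among 211 counted pairs that 286 reactions of the class form, a single barrier moves by a median of 14.6 kcal/mol, the gap of a pair by a median of 0.5 kcal/mol, signs left aside; eight of ten gaps stay within 0.8 kcal/mol; among the 136 pairs with a called gap in electronic energy the order is the same in free energy for 116, the other way round for none and too close to call for 20; this pair is one of those counted.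

Where a further pair of the class comes in, the estimate of the gap in free energy is the gap in electronic energy, to within 0.8 kcal/mol in eight cases of ten; the barriers themselves move at least twice as far: 14.6 kcal/mol in the median against 0.5 kcal/mol; none of these numbers says how accurate the harmonic treatment is.

Worked on this pair: a move of 0.1 kcal/mol, within the allowance of 0.8 kcal/mol; too close to call in electronic energy, the pair's order is called in free energy: the cyclopropyl member has the lower barrier.

How often such an estimate holds was counted on some computed cases of the class; for further cases it may hold less often.

Each member's transition state is the endo one; the exo paths are not compared here.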